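`C[C:6](C)=[C:8]=O.C[C:5]#[CH:3]>>C[C:6]1(C)[C:8](=O)[C:5](C)=[CH:3]1`

`C[C:6](C)=[C:8]=O.FC(F)[C:5]#[CH:3]>>C[C:6]1(C)[C:8](=O)[C:5](C(F)F)=[CH:3]1`

The two reactions shown share their class: either one, taken from left to right as drawn, is a [2+2] cycloaddition of a ketene with an alkyne to a cyclobutenone.

Both the methyl member and the difluoromethyl member start from one ketene, with two methyl groups on C6 and the oxygen on C8. Left-hand side of each: that ketene plus a terminal alkyne, two separate molecules, with C5 as the inner alkyne carbon and C3 as the end carbon carrying its hydrogen. Right-hand side of each: one molecule, a cyclobutenone. Its ring atoms are C6, C8, C5 and C3, each bonded to the next, with C3 bonded back to C6.

New on the right, in both members: the bonds C6-C3 and C8-C5. Gone from the left: one bond of the double C6-C8, which is single on the right, and one bond of the triple C5-C3, which is double on the right.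

The one group that differs is the one on C5: methyl in the methyl member, difluoromethyl in the difluoromethyl member. On the left it sits on the alkyne carbon C5; on the right, on the ring carbon C5, which has the double bond to C3 and the new bond to C8. So the group stands directly on an atom whose bonds change, and in the difluoromethyl member its two fluorines are one carbon away from C5.

The four numbers rest on the structures optimised in the gas phase; a reaction energy is, for both members, the difference between the separate, relaxed molecules of the two sides, left-hand side subtracted from right-hand side; the four reaction energies are electronic energies, computed at B3LYP-D3(BJ)/def2-SVP; reaction energies are ranked with their signs, the more negative being the lower, and not ranked at 1.0 kcal/mol or less apart.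

In the gas phase, -44.7 kcal/mol is computed as the reaction energy of the methyl member, -48.4 kcal/mol as that of the difluoromethyl member; the two differ by 3.7 kcal/mol, with the difluoromethyl member the lower.

In a conductor-like polarizable continuum model of acetonitrile the reaction energy of the methyl member is -44.2 kcal/mol and that of the difluoromethyl member -48.5 kcal/mol: the difluoromethyl member is lower in reaction energy by 4.3 kcal/mol.

On paper, the difluoromethyl member's reaction forwards and the methyl member's backwards add up to an exchange, whose energy is the difluoromethyl member's reaction energy less the methyl member's.

From the gas phase to the conductor-like model of acetonitrile, +0.5 kcal/mol is the shift of the methyl member's reaction energy and -0.1 kcal/mol that of the difluoromethyl member's; that takes the difference from -3.7 kcal/mol to -4.3 kcal/mol: a change of 0.6 kcal/mol.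

For 63 pairs from 55 reactions of the class, one reaction energy shifts by 0.8 kcal/mol and a pair's difference by 0.6 kcal/mol (median sizes); in eight pairs out of ten the difference changes by 1.8 kcal/mol at most; ranking is possible in the gas phase for 57 pairs: in the conductor-like model of acetonitrile the ranking comes out the same in 54, opposite in none, too close to call in 3; this pair is part of that count.

In the case of one more pair from this class, take the difference as it stands in the gas phase and use that value in the conductor-like model of acetonitrile: eight pairs out of ten stay within 1.8 kcal/mol; the ranking is kept in 54 of 57 ranked pairs; for a single reaction energy the median shift is 0.8 kcal/mol, above the difference's 0.6 kcal/mol yet under two times that; the 1.8 kcal/mol reflects how the differences scatter, not how accurate the continuum model is.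

This pair's own difference changes by 0.6 kcal/mol between the two settings, within the rule's 1.8 kcal/mol; and the difluoromethyl member keeps the lower reaction energy from the gas phase to the conductor-like model of acetonitrile.

How often such an estimate holds was counted on some computed cases of the class; for further cases it may hold less often.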